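`C1=C[C@H:5](Nc2ccccc21)[N:2]1[CH2:6][CH2:8][N:7]([CH2:3]C[C@H](O)c2csc3c2cccc3)[CH2:4][CH2:1]1`

Across this step every bond stays in place, and both stereocentres, the carbinol carbon on the side chain and C5, keep their configuration. Here is the molecule: `C1=C[C@H:5](Nc2ccccc21)[N:2]1[CH2:6][CH2:8][N:7]([CH2:3]C[C@H](O)c2csc3c2cccc3)[CH2:4][CH2:1]1`. The folding part is the ring C4-C1-N2-C6-C8-N7, with N2 and N7 facing each other across it. C4 and C1 form one ethylene bridge between those nitrogens, C6 and C8 the other, and the motion has to pass through both bridges. N2 carries C5, a ring carbon of a dihydroquinoline, which sits between that unit's amine nitrogen and its alkene, with a fused benzene ring further along. N7 carries C3, the first carbon of a propyl tether, and the tether ends at a carbon holding a hydroxyl group and a benzothiophene. What happens here is a piperazine ring moving out of its chair. Each substituent rides on its own nitrogen as the ring folds, and the rest of the molecule comes along as cargo. Behind both energies and geometries stands a neural network potential, OrbMol v2. The drawing leaves the shapes open, and I want those before any energy. Which arrangement of the substituents does the path begin from? The chair is the one in which C5 on N2 is equatorial and C3 on N7 is equatorial. And where does the ring land at the end of the step? From the chair the ring goes over to a twist-boat. The atoms to watch are the nitrogens, whose bonds can splay as the ring folds. What happens at N2, the nitrogen carrying the dihydroquinoline? The total of the bond angles around N2 is about 335° in the chair, 350° at the top of the barrier and about 350° in the twist-boat. How deep is the fold of the ring along the path? The ring's puckering amplitude reads 0.61 Å at the top of the barrier, against 0.58 Å in the chair and 0.71 Å in the twist-boat. The potential imitates ωB97M-V/def2-TZVPD. Now the last open item: how much does this fold cost? Gas-phase electronic energy is meant, counted from the starting minimum. The path crosses a saddle point 10.1 kcal/mol above the start. The path started from one initial conformer. The end lies 8.0 kcal/mol above the start, which leaves a return barrier of 2.1 kcal/mol. The step ends before the opposite chair, which was not computed.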